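Which bonds have to be made and broken in `C[C:6](C)=[S+:1][O-:7].Brc1ccc([C:5]#[CH:9])cc1>>C[C:6]1(C)[S:1][O:7][CH:9]=[C:5]1c1ccc(Br)cc1`, and what barrier does this step have?

As drawn, from left to right, this step is a 1,3-dipolar cycloaddition of a sulfine (a thiocarbonyl oxide) to an alkyne.

Two bonds have to be made: C6-C5 and O7-C9. None of the drawn bonds breaks outright. C6-S1 drops to a single bond, and C5-C9, the triple bond of the alkyne, becomes a double bond. S1-O7 is drawn as a single bond on both sides of the arrow.

Now take each molecule in turn. In `C[C:6](C)=[S+:1][O-:7]`, C6 is the carbon of the carbon-sulfur double bond, and it bears two methyl groups. S1 carries a formal positive charge and is joined to O7, which carries a formal negative charge. The three atoms C6, S1 and O7 form a chain, with C6 at one end and O7 at the other. In `[CH:9]#[C:5]c1ccc(Br)cc1`, the triple bond runs between C5 and C9. C9 is the terminal carbon and bears a hydrogen. C5 is the inner carbon and bears a benzene ring, with a bromine on the ring carbon para to it.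

The ends of the chain meet the ends of the triple bond in a definite pairing: C6 joins C5, the carbon with the ring, and O7 joins C9, the carbon with the hydrogen. At the saddle point, the reacting atoms form a ring of five atoms.

The product `C[C:6]1(C)[S:1][O:7][CH:9]=[C:5]1c1ccc(Br)cc1` holds a new five-membered ring of C6, S1, O7, C9 and C5. In it, C6 bears its two methyl groups, S1 and C5, and C9 bears O7 and the hydrogen. The product carries no formal charges.

Gas phase, electronic energies, barriers from the separated molecules; the geometries come from B3LYP-D3(BJ)/def2-SVP. This step's barrier is 12.2 kcal/mol at B3LYP-D3(BJ)/def2-SVP and 21.0 kcal/mol at B3LYP-D3(BJ)/def2-TZVP: it moves by +8.8 kcal/mol. That move has a median of +8.2 kcal/mol in its class (511 steps computed alike) and runs from +6.9 kcal/mol to +9.8 kcal/mol in eight of ten: this step lies inside that span. What to allow for on a next step of this class computed alike: 1.6 kcal/mol around the barrier at B3LYP-D3(BJ)/def2-SVP with the class's median added, as in eight of ten or more of these steps. This step's own sum, 20.4 kcal/mol, misses its barrier at B3LYP-D3(BJ)/def2-TZVP by 0.6 kcal/mol: within the allowance.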